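Look first at what sits on the reacting atoms. In `C[CH:1]=[C:8]=O`, C1 carries a methyl group and one hydrogen, and a double bond joins it to C8, which in turn carries a doubly bonded oxygen. In `C1CC([CH:9]=[O:4])C1`, the aldehyde carbon C9 carries one hydrogen and a cyclobutyl ring, and a double bond joins it to O4. You now have the two groups to watch: the methyl group on C1 and the cyclobutyl ring on C9.

What has to happen to these atoms? Write the whole step out: `C[CH:1]=[C:8]=O.C1CC([CH:9]=[O:4])C1>>C[C@@H:1]1[C:8](=O)[O:4][C@H:9]1C1CCC1`. Two bonds form, C1-C9 and C8-O4. C1-C8 drops to a single bond, and so does C9-O4. The product is a lactone with a four-membered ring of three carbons and one oxygen.

Where, then, is the fork? The bonds are the same on both paths, and each path goes by the name of its product. The trans lactone path ends in `C[C@@H:1]1[C:8](=O)[O:4][C@H:9]1C1CCC1`, and the cis lactone path ends in `C[C@@H:1]1[C:8](=O)[O:4][C@@H:9]1C1CCC1`. Compare the two drawings and you will find that they differ in the configuration at C9 and at no other atom.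

What would a forecaster make of these drawings? The forecaster pictured the methyl group and the cyclobutyl ring brought close together on the cis lactone path. It thought that the two groups would be kept apart on the trans lactone path. The forecaster argued that this contact would penalise the cis lactone path. The forecaster expected that the trans lactone path would have the lower barrier.

One convention for all that comes next: energies are given in electronic energy at ωB97M-V/def2-TZVP//B3LYP-D3(BJ)/def2-SVP in the gas phase, unless something else is named, and a barrier is counted from the separated molecules. The blind forecast that the trans lactone path would have the lower barrier does not hold: the barrier in electronic energy above the separated molecules at ωB97M-V/def2-TZVP//B3LYP-D3(BJ)/def2-SVP in the gas phase on the trans lactone path, 22.0 kcal/mol, and that on the cis lactone path, 22.6 kcal/mol, are about the same.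

Now follow each path to its saddle point. What does the trans lactone path look like there? The optimised structure has lengths of 2.44 Å for C1-C9 and 1.67 Å for C8-O4 at the transition state of the trans lactone path. How far have those two bonds come? Before you read any progress, note that by bond order is meant the Wiberg bond order in the IAO basis, at B3LYP-D3(BJ)/def2-SVP. On average the two forming bonds stand at 40% of their change in bond order at the transition state of the trans lactone path.

Turn to the cis lactone path and ask the same two questions. Its optimised structure has lengths of 2.36 Å for C1-C9 and 1.75 Å for C8-O4 at the transition state of the cis lactone path. On average the two forming bonds stand at 36% of their change in bond order.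

Do the two barriers pick out one path? The barrier in electronic energy above the separated molecules at ωB97M-V/def2-TZVP//B3LYP-D3(BJ)/def2-SVP in the gas phase of the cis lactone path and that of the trans lactone path lie 0.6 kcal/mol apart, which counts as about the same. The trans lactone path and the cis lactone path lie too close to name a winner.

What, then, sets the two transition states apart? Take one question at a time, and begin with where each one stands along its path: the transition state of the trans lactone path is central, and the transition state of the cis lactone path is early. The next question concerns how evenly the two bonds are being made. The synchronicity at the transition state of the trans lactone path, 0.74, is smaller than that at the transition state of the cis lactone path, 0.81.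

What about the two products, each measured against the starting molecules? The reaction energy in electronic energy between the separate, relaxed molecules of the two sides at ωB97M-V/def2-TZVP//B3LYP-D3(BJ)/def2-SVP in the gas phase on the trans lactone path, -36.0 kcal/mol, and that on the cis lactone path, -35.0 kcal/mol, are about the same.

Last comes a second pair of barriers for you to set beside the first: the barrier in electronic energy above the separated molecules at B3LYP-D3(BJ)/def2-SVP in the gas phase on the cis lactone path, 18.6 kcal/mol, is higher than that on the trans lactone path, 17.5 kcal/mol.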